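In `CC/[N+:8]([O-:4])=[CH:1]/c1ccccc1.FC(F)(F)[C:3]#[CH:2]>>CC[N:8]1[O:4][CH:2]=[C:3](C(F)(F)F)[C@H:1]1c1ccccc1`, C1 carries a phenyl group and a hydrogen and is double-bonded to N8. N8 carries an ethyl group and O4, with the formal positive charge on N8 and the formal negative charge on O4. In the alkyne, C3 carries the trifluoromethyl group, and C2, at the other end of the triple bond, carries a hydrogen.

The step drawn here, read from left to right, is a 1,3-dipolar cycloaddition of a nitrone to an alkyne.

Two bonds form, C1-C3 and O4-C2. C1-C3 joins the phenyl-bearing carbon to the carbon with the trifluoromethyl group, and O4-C2 joins the oxygen to the hydrogen-bearing end of the alkyne. C1-N8 drops to a single bond. C3-C2 is drawn triple on the left and double on the right, and N8-O4 is drawn single on both sides. The ring of the product holds five atoms: C1, C3, C2, O4 and N8. Its nitrogen keeps the ethyl group, C1 keeps the phenyl group as a stereocentre, and the formal charges of the left side are gone.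

Energies and bond orders come in from here. The setting, unless another is named: electronic energy, B3LYP-D3(BJ)/def2-SVP, the gas phase, with a barrier measured from the complex of the two partners. By bond order is meant the Wiberg bond order in the IAO basis.

Where do C1-C3 and O4-C2 stand on the climb, and at what energy? 25% into the stretch of the path in which the bonds change, the electronic energy at B3LYP-D3(BJ)/def2-SVP in the gas phase stands at 12.3 kcal/mol above the complex of the two partners; C1-C3 is 2.48 Å long (bond order 0.13), O4-C2 is 2.17 Å long (0.20).

Where does the transition state lie on the path? The transition state lies at 43% of the stretch of the path in which the bonds change.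

How high is the barrier there? The calculation arrives at a barrier that comes to 15.2 kcal/mol above the complex of the two partners, in electronic energy at B3LYP-D3(BJ)/def2-SVP in the gas phase. Beside it stands a barrier that comes to 17.5 kcal/mol above the complex of the two partners, in electronic energy at ωB97M-V/def2-TZVP//B3LYP-D3(BJ)/def2-SVP in the gas phase.

And how far have the bond changes come at that saddle point? Judged by how far the bond changes have come at the transition state, 32% on average (under 40% early, over 60% late), the transition state is early; the per cent of the stretch says where it lies on the way, which is another measure. Along the path the bonds change in one stage.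

Past the transition state, the atoms to watch are still C1, C3, O4 and C2. What lengths and bond orders do the two new bonds reach, and what is the energy there? 99% into the stretch of the path in which the bonds change, the electronic energy at B3LYP-D3(BJ)/def2-SVP in the gas phase stands at 28.8 kcal/mol below the complex of the two partners; C1-C3 is 1.59 Å long (bond order 0.92), O4-C2 is 1.38 Å long (1.06).

At 99% of that stretch the path is not yet at its end: the energy there lies 12.8 kcal/mol above the minimum at the product end of the path. The step carries a reaction energy that comes to -41.6 kcal/mol between the minima at the two ends of the path, in electronic energy at B3LYP-D3(BJ)/def2-SVP in the gas phase.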